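Bonds to make and to break, read off the labels of the drawn reaction: `[CH:6]#[N+:8][CH2-:1].C[C:9](C1CC1)=[CH2:3]>>C[C@@:9]1(C2CC2)[CH2:1][N:8]=[CH:6][CH2:3]1`. As drawn, from left to right, this step is a 1,3-dipolar cycloaddition of a nitrile ylide to an alkene.

Two bonds have to form, C6-C3 and C1-C9, and none has to break outright. The alkene's C3-C9 drops to a single bond.

Now the left-hand molecule, a chain of three heavy atoms: C6, N8, C1. C6 is a terminal carbon with one hydrogen, tied to N8 by a triple bond. N8 bears no hydrogen and carries the formal plus charge. C1 is a methylene carbon, singly bonded to N8, and carries the formal minus charge. So this molecule has two reactive ends, C6 and C1, with the nitrogen between them.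

The right-hand molecule is a neutral alkene with two quite different ends. C3 is a bare terminal methylene. C9 has no hydrogen and carries a methyl group and a cyclopropyl group. The three-membered ring of the cyclopropyl group is drawn intact on both sides of the arrow, and so is the methyl group.

The pairing, as drawn: C6 bonds to the methylene end, C3, and C1 bonds to the substituted end, C9.

The product is neutral, with no formal charges left. New in it is a five-membered ring of C9, C1, N8, C6 and C3, in which the triple bond of the left-hand molecule is now a carbon-nitrogen double bond. C6 still has its one hydrogen, and C3 is now a ring methylene. C9 is now a stereocentre, bearing the methyl group, the cyclopropyl group, C1 and C3.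

In this class two molecules meet at the saddle point; level, geometries and harmonic frequencies: B3LYP-D3(BJ)/def2-SVP, gas phase; both barriers count from the separated molecules. The energy that vibrations keep at absolute zero, the zero-point energy, differs between starting point and saddle point: that difference is added. A correction of +1.3 kcal/mol leads from 7.6 kcal/mol in electronic energy to 8.9 kcal/mol with zero-point energy. Over 104 counted reactions of the class: a median of +1.4 kcal/mol, +1.0 kcal/mol to +1.6 kcal/mol for four in five. For a further reaction of the class: its electronic barrier plus 1.4 kcal/mol, margin 0.4 kcal/mol: enough in at least four of five counted reactions. 7.6 kcal/mol plus 1.4 kcal/mol makes 9.0 kcal/mol; computed: 8.9 kcal/mol; the gap, 0.1 kcal/mol, lies inside the margin.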